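`C=C/[CH:5]=[N+:4](/C)[O-:8].NC(=O)[CH:9]=[CH2:3]>>C=C[C@H:5]1[N:4](C)[O:8][CH2:3][C@@H:9]1C(N)=O`

`C/[CH:5]=[N+:4](/C)[O-:8].NC(=O)[CH:9]=[CH2:3]>>C[C@@H:5]1[N:4](C)[O:8][CH2:3][C@H:9]1C(N)=O`

The two reactions shown share their class: either one, taken from left to right as drawn, is a 1,3-dipolar cycloaddition of a nitrone to an alkene.

The single change: C5 carries a vinyl group in the vinyl member and a methyl group in the methyl member. Left-hand side, for both members: two separate molecules. One is the nitrone, with a C5-N4 double bond, a positive formal charge on N4 and a negative one on O8. The other is the same alkene in both members, with a C9-C3 double bond, a carbamoyl group on C9 and C3 as the methylene end. Right-hand side, for both members: one molecule, built on a five-membered ring that runs C5, N4, O8, C3, C9 and closes back on C5, with no formal charges left. Two new bonds stand on the right: C5-C9 forms and O8-C3 forms. Two double bonds are gone: C5-N4 drops to a single bond and C9-C3 drops to a single bond. The changed group sits directly on an atom whose bonds change, C5, on both sides. On the left, C5 is the carbon end of the C5-N4 double bond. On the right, C5 is the ring carbon bonded to N4 and C9.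

Only the kind of energy changes; level and medium stay B3LYP-D3(BJ)/def2-SVP and the gas phase; the structures of reactants and products were optimised once, at B3LYP-D3(BJ)/def2-SVP, and their harmonic frequencies come from that level too; for both members the reaction energy is taken between the separate, relaxed molecules of the two sides, right-hand side less left-hand side; a difference of 1.0 kcal/mol or less is too close to call; above that, the lower reaction energy is the more negative or less positive one; each free energy is that of ideal gases at 1 atm and 298.15 K; where two molecules become one, the free motion of two is traded for vibration in one, and the entropy so lost puts the reaction energy in free energy above the electronic one. The reaction energies in electronic energy are -24.2 kcal/mol (the vinyl member) and -28.1 kcal/mol (the methyl member); the difference comes to 3.9 kcal/mol, and the lower value belongs to the methyl member. In free energy the vinyl member shows a reaction energy of -6.1 kcal/mol, the methyl member one of -9.8 kcal/mol; the difference comes to 3.7 kcal/mol, and the lower value belongs to the methyl member. The difference, the methyl member's reaction energy less the vinyl member's, is what a formal exchange would cost or give: the methyl member's reaction forwards together with the vinyl member's backwards. As the kind of energy changes, the vinyl member's reaction energy shifts by +18.1 kcal/mol, the methyl member's by +18.3 kcal/mol: the difference goes from -3.9 kcal/mol to -3.7 kcal/mol, a change of 0.2 kcal/mol. For this class the count runs over 286 pairs, which draw on 353 reactions: a reaction energy shifts by 17.5 kcal/mol in the median, a difference by 0.5 kcal/mol (sizes only); eight in ten differences change by 1.0 kcal/mol at most; for the 195 pairs that can be ranked in electronic energy, the ranking in free energy is the same in 174, reversed in none and too close to call in 21; this pair is part of that count. On a further pair from this class, the difference in electronic energy is kept as the estimate in free energy, with 1.0 kcal/mol either way covering eight cases out of ten; the lower member stays the lower in 174 of 195 pairs that can be ranked; single reaction energies are shifted at least twice as much, 17.5 kcal/mol against 0.5 kcal/mol in the median; the accuracy of the harmonic treatment is not what these counts test. For this pair the rule is off by 0.2 kcal/mol, a miss within the 1.0 kcal/mol that covers eight pairs in ten; and the methyl member keeps the lower reaction energy from electronic energy to free energy.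

How often such an estimate holds was counted on some computed cases of the class; for further cases it may hold less often.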